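`C[Si](C)(C)[C:6]1=[CH:7][C:2](=O)[C@H:8]1C#N`

Structures first. C8 carries the cyano group and one hydrogen. C6, next to it in the ring, carries the trimethylsilyl group. C2 is the carbonyl carbon, and C7 holds one hydrogen. The drawn reactant is a four-membered ring. Here is the step as drawn: `C[Si](C)(C)[C:6]1=[CH:7][C:2](=O)[C@H:8]1C#N>>C[Si](C)(C)/[C:6]([CH:7]=[C:2]=O)=[CH:8]\C#N`

As drawn, from left to right, this step is an electrocyclic ring opening of a cyclobutenone to a vinylketene.

I read the changes off the two sides. C2-C8 breaks. C6-C8 rises to a double bond. C2-C7 rises to a double bond. C7-C6 drops to a single bond.

What should that cost? The forecaster pictured one concerted opening. The forecaster reasoned that the barrier would reflect the energy released from the ring and the bonding lost at the transition state. It argued that the cyano group should stabilise the character developing at C8. It thought this would trim the barrier slightly.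

And the balance between the two ends? The forecaster reasoned that the energy released from the ring should roughly cancel the cost of forming a ketene. It judged that cyano conjugation and silyl substitution would tilt the balance a little toward the open form. It concluded that the step would be nearly thermoneutral and marginally uphill.

Now I need numbers. The level is ωB97M-V/def2-TZVP//B3LYP-D3(BJ)/def2-SVP in the gas phase and the energies are given in electronic energy, unless something else is named; a barrier is counted from the minimum at the reactant end of the path. The calculation finds a 22.1 kcal/mol barrier in electronic energy above the minimum at the reactant end of the path at ωB97M-V/def2-TZVP//B3LYP-D3(BJ)/def2-SVP in the gas phase. The blind forecast of 26.0 kcal/mol for the barrier in electronic energy above the minimum at the reactant end of the path at ωB97M-V/def2-TZVP//B3LYP-D3(BJ)/def2-SVP in the gas phase was 3.9 kcal/mol too high.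

I stay with this saddle point and change the kind of energy, one term at a time. With zero-point energy I reach a 20.6 kcal/mol barrier in electronic energy with zero-point energy above the minimum at the reactant end of the path at ωB97M-V/def2-TZVP//B3LYP-D3(BJ)/def2-SVP in the gas phase. As an enthalpy I write a 20.5 kcal/mol barrier in enthalpy above the minimum at the reactant end of the path at ωB97M-V/def2-TZVP//B3LYP-D3(BJ)/def2-SVP in the gas phase. The free energy comes next, as a 21.0 kcal/mol barrier in free energy (harmonic, 1 atm) above the minimum at the reactant end of the path at ωB97M-V/def2-TZVP//B3LYP-D3(BJ)/def2-SVP in the gas phase. Treating the low modes differently gives a 20.8 kcal/mol barrier in free energy (low modes after Grimme, 1 atm) above the minimum at the reactant end of the path at ωB97M-V/def2-TZVP//B3LYP-D3(BJ)/def2-SVP in the gas phase. The standard state of a free energy for a dissolved species is a fixed molar concentration in place of a fixed gas pressure. On that state I note a 21.0 kcal/mol barrier in free energy (harmonic, 1 M) above the minimum at the reactant end of the path at ωB97M-V/def2-TZVP//B3LYP-D3(BJ)/def2-SVP in the gas phase and a 20.8 kcal/mol barrier in free energy (low modes after Grimme, 1 M) above the minimum at the reactant end of the path at ωB97M-V/def2-TZVP//B3LYP-D3(BJ)/def2-SVP in the gas phase.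

Now I keep the geometries and change the level. On the geometries optimised at B3LYP-D3(BJ)/def2-SVP, the saddle point's and those of the minima on both sides, the barrier in electronic energy above the minimum at the reactant end of the path in the gas phase comes to 17.9 kcal/mol at B3LYP-D3(BJ)/def2-SVP, 19.2 kcal/mol at B3LYP/6-31G(d), 21.2 kcal/mol at M06-2X/6-311+G(d,p), 22.7 kcal/mol at ωB97X-D/6-311+G(d,p) and 22.1 kcal/mol at ωB97M-V/def2-TZVP. I take the shifts one at a time. For the first, going from B3LYP-D3(BJ)/def2-SVP to B3LYP/6-31G(d)//B3LYP-D3(BJ)/def2-SVP, in electronic energy in the gas phase, raises the barrier, counted from the minimum at the reactant end of the path, by 1.3 kcal/mol. For the second, going from B3LYP-D3(BJ)/def2-SVP to M06-2X/6-311+G(d,p)//B3LYP-D3(BJ)/def2-SVP, in electronic energy in the gas phase, raises the barrier, counted from the minimum at the reactant end of the path, by 3.3 kcal/mol. For the third, going from B3LYP-D3(BJ)/def2-SVP to ωB97X-D/6-311+G(d,p)//B3LYP-D3(BJ)/def2-SVP, in electronic energy in the gas phase, raises the barrier, counted from the minimum at the reactant end of the path, by 4.9 kcal/mol.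

Continuum solvent models come last. With the first of them, going from the gas phase to a conductor-like polarizable continuum model of acetonitrile at B3LYP-D3(BJ)/def2-SVP, in electronic energy, moves the barrier, counted from the minimum at the reactant end of the path, by 0.8 kcal/mol, which counts as about the same. I move to the second: going from the gas phase to the SMD (solvation model based on density) continuum model of acetonitrile at B3LYP-D3(BJ)/def2-SVP, in electronic energy, raises the barrier, counted from the minimum at the reactant end of the path, by 1.3 kcal/mol. One model remains, and going from the gas phase to a conductor-like polarizable continuum model of toluene at B3LYP-D3(BJ)/def2-SVP, in electronic energy, moves the barrier, counted from the minimum at the reactant end of the path, by 0.5 kcal/mol, which counts as about the same.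

Where does the step lead? The opening has a -4.1 kcal/mol reaction energy in electronic energy between the minima at the two ends of the path at ωB97M-V/def2-TZVP//B3LYP-D3(BJ)/def2-SVP in the gas phase. The blind forecast of 2.0 kcal/mol for the reaction energy in electronic energy between the minima at the two ends of the path at ωB97M-V/def2-TZVP//B3LYP-D3(BJ)/def2-SVP in the gas phase was 6.1 kcal/mol too high. The same opening also has a -7.7 kcal/mol reaction energy in electronic energy between the minima at the two ends of the path at B3LYP-D3(BJ)/def2-SVP in the gas phase.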